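What sits on the reacting atoms, before anything is assumed? The starting molecule is `N#Cc1ccc([C@@H:7]([CH:4]=[CH2:6])[S:5][C:8]#[N:1])cc1`. C7 carries four different groups: a hydrogen, the sulfur S5, the vinyl carbon C4 and a benzene ring with a cyano group para to C7. C4 is doubly bonded to the terminal methylene carbon C6. S5 holds C8, and C8 is triply bonded to N1. So one chain runs C6, C4, C7, S5, C8, N1, and its two ends are the atoms that could meet.

What has to happen to this chain? The drawn reaction says it: `N#Cc1ccc([C@@H:7]([CH:4]=[CH2:6])[S:5][C:8]#[N:1])cc1>>N#Cc1ccc(/[CH:7]=[CH:4]/[CH2:6][N:1]=[C:8]=[S:5])cc1`. N1-C6 forms and S5-C7 breaks. Read along the chain, C4-C6 drops to a single bond, C7-C4 rises to a double bond, C8-S5 rises to a double bond and N1-C8 drops from a triple to a double bond. The reacting atoms S5, C7, C4, C6, N1 and C8 form a ring of six atoms at the transition state.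

Where, then, is the fork? Nothing in that list of bonds separates two outcomes. The new C7-C4 double bond can be drawn two ways, giving the E-alkene `N#Cc1ccc(/C=C/CN=C=S)cc1` on one path and the Z-alkene `N#Cc1ccc(/C=C\CN=C=S)cc1` on the other. The bonds are the same on both, and each path goes by the name of its alkene.

From the structures alone, what should separate them? The forecaster pictured the aryl group on C7 as pseudoequatorial on the way to the E-alkene and pseudoaxial on the way to the Z-alkene. It reasoned that a pseudoaxial aryl group would press against the C6 hydrogens and the approaching nitrogen. It argued that the pseudoaxial ring would have to twist and would give up some conjugation with the forming C7-C4 double bond. The forecaster expected that the E-alkene path would have the lower barrier. The forecaster reasoned that the long bonds being made and broken would soften the penalty on the axial aryl group.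

Any energy needs its convention first: the level is ωB97M-V/def2-TZVP//B3LYP-D3(BJ)/def2-SVP in the gas phase and the energies are given in electronic energy, unless something else is named; a barrier is counted from the reactant at its lowest located minimum. The blind forecast that the E-alkene path would have the lower barrier holds: the barrier in electronic energy above the reactant at its lowest located minimum at ωB97M-V/def2-TZVP//B3LYP-D3(BJ)/def2-SVP in the gas phase on the Z-alkene path, 25.7 kcal/mol, is higher than that on the E-alkene path, 22.3 kcal/mol. As for the size of the gap, the blind forecast of 2.5 kcal/mol for the gap by which the E-alkene path would lie below the other, both barriers taken in electronic energy above the reactant at its lowest located minimum at ωB97M-V/def2-TZVP//B3LYP-D3(BJ)/def2-SVP in the gas phase, came out 0.9 kcal/mol too small, which counts as a hit.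

What does the comparison come to when stated for the two paths alone? The barrier in electronic energy above the reactant at its lowest located minimum at ωB97M-V/def2-TZVP//B3LYP-D3(BJ)/def2-SVP in the gas phase of the Z-alkene path lies 3.4 kcal/mol above that of the E-alkene path. The E-alkene path is favoured over the Z-alkene path, of the paths computed.

Two energies do not yet describe a saddle point, so what do the transition states look like? A convention is needed here as well: the bond orders are of Wiberg's kind, in the IAO basis and the charges are IAO charges, at B3LYP-D3(BJ)/def2-SVP. Where on the path do the two saddle points stand? The transition state is central in both paths.

Do the two drawn bond changes keep an even pace? For the E-alkene path, S5-C7 is further along than N1-C6 at the E-alkene transition state. The Z-alkene path needs its own check, and there S5-C7 is further along than N1-C6 at the Z-alkene transition state.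

Can the bond changes or the charges tell the two transition states apart? The two paths are about the same in the share of its change in bond order that N1-C6 has made, the share of its change in bond order that S5-C7 has made, the charge on N1, the charge on S5, the charge on C7 and the charge on C6, all at the transition state.

A sceptic also asks about the far end of each path, where the two alkenes stand as finished molecules. The reaction energy in electronic energy between the reactant and the product, each at its lowest located minimum at ωB97M-V/def2-TZVP//B3LYP-D3(BJ)/def2-SVP in the gas phase on the E-alkene path, -8.8 kcal/mol, is lower than that on the Z-alkene path, -6.5 kcal/mol.

One last question remains: does the order of the two barriers hang on the method that supplies the energies? With the geometry's own method, the barrier in electronic energy above the reactant at its lowest located minimum at B3LYP-D3(BJ)/def2-SVP in the gas phase on the E-alkene path, 12.2 kcal/mol, is lower than that on the Z-alkene path, 15.3 kcal/mol.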